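I take the step as drawn: `[BH3-:9][NH3+:1].COCC(C)(C)[CH:3]=[O:5]>>[BH2:9][NH2:1].COCC(C)(C)[CH2:3][OH:5]`. The forecaster thought the two molecules were polarised in opposite senses. As drawn, from left to right, this step is a transfer of two hydrogens from an amine borane to a carbonyl group. Partner A is `[BH3-:9][NH3+:1]`, which bears N1, H1, H9 and B9, and partner B is `COCC(C)(C)[CH:3]=[O:5]`, which bears C3 and O5.

I read the drawing before I go further. In partner A, B9 is bonded to N1. H9 is on B9, and H1 is on N1. In partner B, C3 is double-bonded to O5. C3 also carries a quaternary carbon with two methyl groups and a methoxymethyl arm. Now I list the changes, one at a time. H1-O5 forms. H9-C3 forms. H1-N1 breaks. B9-H9 breaks. C3-O5 drops to a single bond. On the right of the drawing the aldehyde has become an alcohol. I commit to that list and turn to what the forecaster made of it.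

The forecaster pictured a cyclic arrangement of the reacting atoms with no charged intermediate. It expected both hydrogens to move at once. The forecaster reasoned that hydride attack at the carbonyl carbon should run ahead of the proton transfer. The forecaster thought the proton would follow in part as O5 became more basic. It expected H9-C3 to be partly made at the transition state. It expected H1-O5 to lag and to be somewhat longer than H9-C3. The forecaster argued that the quaternary carbon beside C3 should hinder the approach of the borane end and raise the barrier. It expected the loss of translational and rotational freedom to add to a barrier counted from separated molecules. It concluded that the transition state should be central.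

I have those ideas in hand. Now I test them one at a time.

First, how high is the climb? Barriers are counted from the separated molecules; unless something else is named they are given in free energy (low modes after Grimme, 1 M), in the gas phase, at ωB97M-V/def2-TZVP//B3LYP-D3(BJ)/def2-SVP. I settle on one number. In the calculation the step has a barrier in free energy (low modes after Grimme, 1 M) above the separated molecules at ωB97M-V/def2-TZVP//B3LYP-D3(BJ)/def2-SVP in the gas phase that comes to 13.3 kcal/mol. The blind forecast of 24.0 kcal/mol for the barrier in free energy (low modes after Grimme, 1 M) above the separated molecules at ωB97M-V/def2-TZVP//B3LYP-D3(BJ)/def2-SVP in the gas phase lies 10.7 kcal/mol over the calculated value.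

What does each partner pay to reach the saddle point? The electronic distortion energy of partner A at B3LYP-D3(BJ)/def2-SVP in the gas phase, 18.1 kcal/mol, is larger than that of partner B, 14.2 kcal/mol. Next to that cost stands an electronic interaction energy of -34.4 kcal/mol between the two distorted partners at the transition state at B3LYP-D3(BJ)/def2-SVP in the gas phase. And the overall balance? It comes to a reaction energy of -22.9 kcal/mol in free energy (low modes after Grimme, 1 M) between the separate, relaxed molecules of the two sides at ωB97M-V/def2-TZVP//B3LYP-D3(BJ)/def2-SVP in the gas phase.

Now the geometry. The optimised structure has a single imaginary frequency of 747i cm-1. The path has a single stage. Which bonds carry that mode? Of the stretching of the four forming and breaking bonds in the imaginary mode, H9-C3 makes up 43%. Of the stretching of the four forming and breaking bonds in the imaginary mode, H1-O5 makes up 26%.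

I take the new bond at the carbon next. The saddle point has H9-C3 at 1.42 Å at the transition state, against H9-C3 at 1.11 Å at the product end of the path. The blind forecast of 1.45 Å for H9-C3 at the transition state is 0.03 Å longer than the calculated value and counts as a hit.

I move across to the oxygen. There the structure has H1-O5 at 1.37 Å, against H1-O5 at 0.97 Å at the product end of the path. The blind forecast of 1.55 Å for H1-O5 at the transition state is 0.18 Å longer than the calculated value.

The two bonds that break come next. The path opens with H1-N1 at 1.04 Å at the reactant end of the path and B9-H9 at 1.23 Å. At the saddle point I read H1-N1 at 1.14 Å at the transition state and B9-H9 at 1.36 Å.

Lengths are one measure. I want a second one. Bond orders are Wiberg bond orders in the IAO basis and charges are IAO charges, at B3LYP-D3(BJ)/def2-SVP. I compare the forming pair, then the breaking pair. The bond order of H1-O5 at the transition state, 0.28, is smaller than that of H9-C3, 0.40. The bond order of H1-N1 at the transition state, 0.61, is larger than that of B9-H9, 0.54.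

I put two charges beside those orders, each with its start. B9 carries -0.35 e on B9 at the reactant end of the path, and then -0.18 e on B9 at the transition state. O5 carries -0.39 e on O5 at the reactant end of the path, and then -0.54 e on O5 at the transition state.

How far has each bond come? I go by the hydrogen that moves. H1-O5 has made 27% of its change in bond order, and H1-N1 has made 27% of its change in bond order. H9-C3 has made 42% of its change in bond order, and B9-H9 has made 45% of its change in bond order. The four forming and breaking bonds have made 35% of their change in bond order on average. The calculation adds a synchronicity of 0.85 at the transition state.

One question remains: the look of the saddle point on the way from one side to the other. The blind forecast that the transition state would be central does not hold: the saddle point is early.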